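`C/[CH:2]=[CH:3]\CC#N.Clc1ccc([C:6](=[O:8])[O:5][OH:4])cc1>>C[C@H:2]1[C@@H:3](CC#N)[O:4]1.Clc1ccc([C:6]([OH:8])=[O:5])cc1`

`C/[CH:2]=[CH:3]\Cl.Clc1ccc([C:6](=[O:8])[O:5][OH:4])cc1>>C[C@@H:2]1[C@H:3](Cl)[O:4]1.Clc1ccc([C:6]([OH:8])=[O:5])cc1`

The pair shown is made of two reactions of a single class: from left to right as drawn, an epoxidation of an alkene by a peracid (the Prilezhaev reaction) each time.

The single change between the two structures is the group on C3: the cyanomethyl member carries a cyanomethyl group there, the chloro member a chlorine atom. On the left-hand side of each reaction stand two molecules, an alkene and a peracid. The alkene has its double bond between C2 and C3, with a methyl group on C2. The peracid is the same in both members: an aryl ring bearing a chlorine atom and the chain of C6, O5, O4 and H4, with O8 double-bonded to C6. The right-hand side also holds two molecules: an epoxide, which is a three-membered ring of two carbons and one oxygen, and a carboxylic acid. In both members the right-hand side has three bonds that the left-hand side lacks: C2-O4 and C3-O4, which close the ring, and H4-O8. Gone are O4-H4 and O4-O5. C2-C3 drops to a single bond, C6-O8 drops to a single bond, and O5-C6 rises to a double bond. The changed group sits on C3, an atom whose bonds change, on both sides: on an alkene carbon on the left, on a ring carbon of the epoxide on the right. In the chloro member the chlorine atom is bonded directly to C3. In the cyanomethyl member the methylene carbon is bonded to C3, and the cyano group stands one atom further off.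

The four numbers rest on the structures optimised at B3LYP-D3(BJ)/def2-SVP; a reaction energy is, for both members, the difference between the separate, relaxed molecules of the two sides, left-hand side subtracted from right-hand side; the four reaction energies are electronic energies, computed for the gas phase; lower means further towards the negative; at 1.0 kcal/mol or less apart, two reaction energies are too close to call.

The reaction energies at B3LYP-D3(BJ)/def2-SVP are -51.1 kcal/mol (the cyanomethyl member) and -49.9 kcal/mol (the chloro member); the two differ by 1.2 kcal/mol, with the cyanomethyl member the lower.

Taken at ωB97M-V/def2-TZVP, the reaction energy is -53.0 kcal/mol in the cyanomethyl member's case and -51.8 kcal/mol in the chloro member's: a difference of 1.2 kcal/mol, and the cyanomethyl member lies lower.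

Run the chloro member's reaction forwards and the cyanomethyl member's backwards, on paper: the energy of that exchange is the chloro member's reaction energy less the cyanomethyl member's.

Putting ωB97M-V/def2-TZVP in place of B3LYP-D3(BJ)/def2-SVP shifts the cyanomethyl member's reaction energy by -1.9 kcal/mol and the chloro member's by -1.9 kcal/mol: the difference stays at +1.2 kcal/mol, the same to the tenth.

From 412 reactions of this class 570 pairs were formed and counted: signs aside, the median is 1.8 kcal/mol for a reaction energy's shift and 0.2 kcal/mol for a difference's change, and 0.5 kcal/mol bounds the change in eight pairs out of ten; a lower member is named at B3LYP-D3(BJ)/def2-SVP in 314 pairs; at ωB97M-V/def2-TZVP that member stays lower in 289, gives way in none, and the call is too close in 25; this pair was itself counted.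

If a further pair from the class is to be judged, take the difference at ωB97M-V/def2-TZVP to be its value at B3LYP-D3(BJ)/def2-SVP: within 0.5 kcal/mol of that value eight times out of ten; in 289 of the 314 ranked pairs the lower member stays the same; for a single reaction energy the median shift is 1.8 kcal/mol, two times the difference's 0.2 kcal/mol or more; the 0.5 kcal/mol reflects how the differences scatter, not how accurate either level is.

The rule holds exactly here: the difference is the same to the tenth at both settings; the ranking is the same both times: the cyanomethyl member lies lower at B3LYP-D3(BJ)/def2-SVP and at ωB97M-V/def2-TZVP.

How often such an estimate holds was counted on some computed cases of the class; for further cases it may hold less often.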